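The path begins at its reactant end, before any bond has started to change, and the step as drawn runs `C[c:1]1[n:8][n:3][n:2](-c2cccc(C3OCCO3)c2)[n:4]1>>C[C:1]#[N+:4][N-:2]c1cccc(C2OCCO2)c1.[N:8]#[N:3]`. The step drawn here, read from left to right, is a loss of dinitrogen from a 2,5-disubstituted tetrazole to a nitrile imine. At that end stands the tetrazole `C[c:1]1[n:8][n:3][n:2](-c2cccc(C3OCCO3)c2)[n:4]1`, whose central ring has five atoms: four nitrogens and one carbon. Going round this ring from the carbon, the atoms are C1, N8, N3, N2 and N4, and N4 is bonded to C1 again. Two of the five ring atoms carry a substituent. C1 bears a methyl group and N2 bears an aryl group, while N8, N3 and N4 carry no substituent. C1 therefore has the two nitrogens N8 and N4 as ring neighbours, and N2 has N3 and N4. The aryl group is a benzene ring joined to N2 through one of its carbons. At the position meta to that carbon, the benzene ring carries a dioxolane ring, a saturated ring of five atoms with two oxygens and three carbons, attached through the carbon that lies between the two oxygens.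

Two bonds of the tetrazole break in this step: C1-N8 and N2-N3. Cutting both divides the ring into two fragments, one holding N8 and N3, the other holding C1, N4 and N2. The first fragment is the dinitrogen molecule `[N:8]#[N:3]`, in which N3-N8 is drawn as a triple bond. The second fragment is the open chain of the nitrile imine `C[C:1]#[N+:4][N-:2]c1cccc(C2OCCO2)c1`, in which C1-N4 is drawn as a triple bond and N4 stays singly bonded to N2. The methyl group stands on C1, at one end of this chain, and the aryl group stands on N2, at the other end. As drawn, N4 carries a formal positive charge and N2 a formal negative charge, whereas the tetrazole is drawn with formal charges on none of its atoms. The benzene ring and the dioxolane ring stand unchanged in the drawn product, and one molecule gives two.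

Counted from the minimum at the reactant end of the path, the energies are electronic, at B3LYP-D3(BJ)/def2-SVP in the gas phase; how far a bond has come is measured by the share made of its change in Wiberg bond order from end to end of the path. 39.1 kcal/mol is the barrier, +18.0 kcal/mol the reaction energy. The saddle point has C1-N8 at 1.78 Å (bond order 0.54) and N2-N3 at 2.19 Å (bond order 0.31). 68%: so far, on the mean, the two breaking bonds have come at the saddle point; over 74 steps of the class, computed alike, the median is 68%, and the middle eight tenths run from 67% to 71%: this step lies at that median. Of these steps the half with a reaction energy of +20.4 kcal/mol or under has its saddle points at a median of 68%, the other half at 69%: within a point of each other: in this class the two halves do not part; this step is of the less uphill half. Its class beside two others computed alike, in the order of their median reaction energies; each gives that median and the median of how far the bonds have come at the saddle points: a diimide reduction of an alkene, 222 steps: -71.4 kcal/mol, 21%; a [2+2] cycloaddition of a ketene with a carbonyl compound to a beta-lactone, 342 steps: -30.7 kcal/mol, 34%; this step's class, 74 steps: +20.4 kcal/mol, 68%. Within 3 points of the median of this step's class: there lie eight of ten or more of its steps, and so much a next step of the class has to allow for.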